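`CC(C)[N+:1](=[CH2:2])[B-:7](F)(F)[CH2:4]/[CH:6]=[CH:5]/C>>CC(C)[N:1]([CH2:2][C@H:5](C)[CH:6]=[CH2:4])[B:7](F)F`

`C[N+:1](=[CH2:2])[B-:7](F)(F)[CH2:4]/[CH:6]=[CH:5]/C>>C[N:1]([CH2:2][C@@H:5](C)[CH:6]=[CH2:4])[B:7](F)F`

The two reactions drawn here belong to one class: read from left to right, each is a transfer of the allyl group from boron to the imine carbon within the adduct of an allylborane with an imine, over a ring of six, giving an aminoborane.

Common to both reactions is the reacting skeleton. In each reactant, N1 carries a formal positive charge and is double-bonded to the methylene carbon C2. N1 is also singly bonded to B7, which carries a formal negative charge and two fluorines. B7 holds a butenyl chain through its methylene carbon C4; the chain continues to C6, which is double-bonded to C5, and C5 bears a methyl group. In both reactions, C5-C2 forms and C4-B7 breaks. C5-C6 drops to a single bond, C6-C4 rises to a double bond, and N1-C2 drops to a single bond. The one group that is changed stands on N1: it is isopropyl in the isopropyl member and methyl in the methyl member. This group is attached directly to N1, and so sits next to C2, which gains a bond, and next to B7, which loses one. Each product is an aminoborane with a neutral N1 bonded to its group, to the difluoroboron atom B7 and to C2. C2 is joined to C5, which bears a methyl group, a hydrogen and a vinyl group made up of C6 and C4.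

The barriers are given in electronic energy, in the gas phase; a barrier means, for both members, the height above the reactant at its lowest located minimum; at 1.0 kcal/mol or less a gap counts as too close to call; no structure is optimised anew for either level: the geometries are those of B3LYP-D3(BJ)/def2-SVP. The members are compared by their boat transition states, and the chair ones are left out.

The isopropyl member comes to a barrier of 14.1 kcal/mol at B3LYP-D3(BJ)/def2-SVP, the methyl member to one of 11.5 kcal/mol: the methyl member has the lower barrier, by 2.6 kcal/mol.

At B3LYP-D3(BJ)/def2-TZVP one finds a barrier of 15.6 kcal/mol for the isopropyl member and of 12.9 kcal/mol for the methyl member, a gap of 2.7 kcal/mol with the methyl member as the lower.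

From B3LYP-D3(BJ)/def2-SVP to B3LYP-D3(BJ)/def2-TZVP the isopropyl member's barrier moves by +1.5 kcal/mol and the methyl member's by +1.4 kcal/mol; with its sign, as the methyl member's barrier less the isopropyl member's, the gap reads -2.6 kcal/mol and then -2.7 kcal/mol: a move of 0.1 kcal/mol.

With 101 pairs of 97 reactions of this class counted, a single barrier moves by a median of 1.5 kcal/mol, the gap of a pair by a median of 0.3 kcal/mol, signs left aside; eight of ten gaps stay within 0.5 kcal/mol; the order that is called at B3LYP-D3(BJ)/def2-SVP, in 71 pairs, stands at B3LYP-D3(BJ)/def2-TZVP in 66, is turned round in none and is too close to call in 5; this pair is one of those counted.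

When a further pair of the class is taken up, the gap at B3LYP-D3(BJ)/def2-SVP carries over to B3LYP-D3(BJ)/def2-TZVP as it is, within 0.5 kcal/mol in eight cases of ten; a barrier by itself moves by 1.5 kcal/mol in the median, at least twice as far as a gap (0.3 kcal/mol); the 0.5 kcal/mol comes from the spread of the gaps' moves and says nothing of the error of either level.

This pair's gap moves by 0.1 kcal/mol, within the allowance of 0.5 kcal/mol; the methyl member has the lower barrier at B3LYP-D3(BJ)/def2-SVP and at B3LYP-D3(BJ)/def2-TZVP alike: the order holds.

How often such an estimate holds was counted on some computed cases of the class; for further cases it may hold less often.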